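Start with what sits at the reacting atoms of `C=C/[CH:2]=[N+:5](/C)[O-:9]`: C2 carries a vinyl group and one hydrogen, N5 carries a methyl group and the formal positive charge, and O9 carries the formal negative charge. And in `COC[N:7]=[CH2:6]`? N7 carries a methoxymethyl group, and C6 is a methylene end. On the other side of the arrow you have `C=C[C@H:2]1[N:5](C)[O:9][N:7](COC)[CH2:6]1`. As drawn, from left to right, this step is a 1,3-dipolar cycloaddition of a nitrone to an imine. This way round is one of two ways in which these two partners could add; calculation alone does not settle which way such partners take in an experiment. What is each molecule here? On the left you have the nitrone, with C2 double-bonded to N5, and the imine, with C6 double-bonded to N7. On the right you have one neutral molecule built on a five-membered ring of two carbons, two nitrogens and one oxygen. Which bonds are new on the product side? C2-C6 forms between the nitrone carbon and the methylene carbon of the imine. O9-N7 forms between the nitrone oxygen and the imine nitrogen. And what is gone? C2-N5 drops to a single bond, and C6-N7 drops to a single bond. The formal charges on N5 and O9 are gone as well. What does C2 bear in the product? It bears the vinyl group and one hydrogen, and it is drawn with a defined configuration. All energies are electronic energies in the gas phase; the two levels differ in how the energy is computed, not in the structures: the geometries are those of B3LYP-D3(BJ)/def2-SVP; a reaction energy is the difference between the separate, relaxed molecules of the two sides. At B3LYP-D3(BJ)/def2-SVP this step's reaction energy is 6.4 kcal/mol; at B3LYP-D3(BJ)/def2-TZVP it is 13.4 kcal/mol; that is a shift of +7.0 kcal/mol. In this class, with 73 steps counted, shifts run from +6.9 kcal/mol to +9.6 kcal/mol in eight cases of ten, with a median of +7.7 kcal/mol; this step is not among those counted; it lies inside that span. Given a further step of the class, the class's rule gives that step's reaction energy at B3LYP-D3(BJ)/def2-TZVP as the one at B3LYP-D3(BJ)/def2-SVP plus 7.7 kcal/mol, allowing 1.9 kcal/mol, as far as that span reaches from the median; that margin is on the change of level alone. This step by the rule: 6.4 kcal/mol plus 7.7 kcal/mol comes to 14.1 kcal/mol; the value computed at B3LYP-D3(BJ)/def2-TZVP is 13.4 kcal/mol, a gap of 0.7 kcal/mol, inside the margin. With the geometries unchanged, a better level, ωB97M-V/def2-TZVP, gives this step a reaction energy of +1.9 kcal/mol.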